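Question: how far along its path does the saddle point of this step lie, and where does that place it among the steps of its class?

At the reactant end of the path, every bond stands as drawn in `CNC(=O)[CH2:4][CH2:7][O:2][C:1](SC)=[S:8]`, a single neutral molecule. The whole step is `CNC(=O)[CH2:4][CH2:7][O:2][C:1](SC)=[S:8]>>CNC(=O)[CH:4]=[CH2:7].CS[C:1](=[O:2])[SH:8]`. The step drawn here, read from left to right, is a Chugaev elimination.

Reading the reactant along its chain answers what is at stake at each reacting atom. C4 is a methylene carbon: it bears H4, one further hydrogen and C7, and it sits directly on the carbonyl carbon of the methylamide group. C7 is a second methylene carbon, joined to C4 on one side and to O2 on the other. O2 links C7 to C1. C1 is the thiocarbonyl carbon: it bears O2, the methylthio group and S8, which is joined to it by a double bond. S8 carries nothing else, and H4 sits on C4, at the other end of the reacting stretch.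

Now the changes. One bond forms, H4-S8, as H4 passes from carbon to sulfur. Two bonds break: H4-C4 and C7-O2. Three further bonds change their order as drawn. C4-C7 rises to a double bond. O2-C1 rises to a double bond. C1-S8 drops to a single bond. At the saddle point the reacting atoms form a ring of six atoms, running through H4, S8, C1, O2, C7 and C4, and the amide carbonyl group there is s-cis to the forming C4-C7 double bond.

One molecule thus gives two. The first product is `[CH2:7]=[CH:4]C(=O)NC`, in which the methylamide group stays on C4 and C7 is now a terminal methylene end of the new carbon-carbon double bond. The second product is `CS[C:1](=[O:2])[SH:8]`, in which C1 keeps the methylthio group, holds O2 as a carbonyl oxygen and bears S8, now with the former H4 on it as a thiol group. Neither the methylamide group nor the methylthio group loses its place in the step.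

A bond's progress is the share made of its change in Wiberg bond order from end to end of the path; the energies, electronic, in the gas phase, at B3LYP-D3(BJ)/def2-SVP, count from the minimum at the reactant end of the path. The step has a barrier of 38.2 kcal/mol and a reaction energy of +6.5 kcal/mol. The saddle point in numbers: H4-S8 1.71 Å (bond order 0.40), H4-C4 1.30 Å (bond order 0.50) and C7-O2 1.99 Å (bond order 0.36). At the saddle point the three forming and breaking bonds have come 49% of their way on the mean; its class, 61 steps computed alike, has a median of 45%, with eight of ten from 40% to 51%: this step lies inside that span. Of these steps the half with a reaction energy of +3.3 kcal/mol or under has its saddle points at a median of 42%, the other half at 48%: in this class the bonds have come less far at the saddle points of the steps with the lower reaction energies; this step is of the half with the higher reaction energies. From class to class: of the 116 classes computed alike, the third whose median reaction energies are the most downhill (-107.7 kcal/mol to -31.9 kcal/mol) has its classes' saddle points at a median of 27%, the middle third 40%, the third at the uphill end (-6.0 kcal/mol to +37.8 kcal/mol) 51%; this step's class, at +3.3 kcal/mol, is of the last third; for related steps textbooks know this direction, the more downhill the earlier the saddle point, as the Hammond postulate. Eight of ten or more of the steps of this step's class keep within 6 points of its median; allow for as much on a next step of the class; less far the lower that next step's reaction energy.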